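What barrier does this step have, and what should I allow for on a next step of the same class?

Start with the groups on the reacting atoms, as drawn: `COCc1ccc(-[c:9]2[n:3][n:7][n:6](C)[n:1]2)cc1>>COCc1ccc([C:9]#[N+:1][N-:6]C)cc1.[N:3]#[N:7]`. As drawn, from left to right, this step is a loss of dinitrogen from a 2-substituted tetrazole to a nitrile imine.

The reactant, `COCc1ccc(-[c:9]2[n:3][n:7][n:6](C)[n:1]2)cc1`, has a five-membered ring of one carbon and four nitrogens: C9, N3, N7, N6 and N1 are linked in that order, and N1 closes the ring back to C9. C9 carries a benzene ring, and the para position of that benzene ring bears a methoxymethyl group. N6 carries a methyl group. N3, N7 and N1 carry no substituent. N1 therefore stands between the two substituted ring atoms, while N3 and N7 form the unsubstituted pair on the other side of the ring.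

Two ring bonds break, C9-N3 and N6-N7. They flank the N3-N7 pair, which becomes a separate molecule, dinitrogen, `[N:3]#[N:7]`, with a triple bond between N3 and N7. The other product, `C[N-:6][N+:1]#[C:9]c1ccc(COC)cc1`, is an open chain: C9 now has a triple bond to N1, N1 bears a formal positive charge, and N6 bears a formal negative charge beside its methyl group.

Geometries from B3LYP-D3(BJ)/def2-SVP; on them electronic energies in the gas phase, barriers from the reactant at its lowest located minimum. The barrier of this step: 44.1 kcal/mol at B3LYP-D3(BJ)/def2-SVP; 51.7 kcal/mol at ωB97M-V/def2-TZVP; the move, +7.6 kcal/mol. Of its class 274 steps are computed alike: for them that move has a median of +7.9 kcal/mol, and eight of ten lie between +7.0 kcal/mol and +9.0 kcal/mol: this step lies inside that span. For a next step of this class computed alike, add the class's median to its barrier at B3LYP-D3(BJ)/def2-SVP and allow 1.1 kcal/mol either way for the barrier at ωB97M-V/def2-TZVP: for eight of ten or more of the counted steps the allowance was enough. Taken as it is, this step's barrier at B3LYP-D3(BJ)/def2-SVP misses the one at ωB97M-V/def2-TZVP by 7.6 kcal/mol; the class's median added gives a sum of 52.0 kcal/mol, 0.3 kcal/mol away: within the allowance. This step belongs to the 274 steps counted.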